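The step as drawn is `C[B:4](C)[O:7][CH:2]=[CH2:5].FC(F)C[CH:9]=[O:3]>>C[B:4](C)[O:3][C@H:9](CC(F)F)[CH2:5][CH:2]=[O:7]`. C9 is an aldehyde carbon: it carries one hydrogen, the double-bonded O3 and a methylene group, and that methylene group is joined to a carbon bearing two fluorine atoms. In the other molecule, O7 stands between C2 and B4, B4 carries two methyl groups, and C2 is double-bonded to the methylene end C5.

The step drawn here, read from left to right, is an aldol addition of a boron enolate to an aldehyde over a ring of six in which boron passes from the enolate's oxygen to the aldehyde's.

Partner A is `[CH2:5]=[CH:2][O:7][B:4](C)C`, which bears C2, B4, C5 and O7, and partner B is `[O:3]=[CH:9]CC(F)F`, which bears O3 and C9.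

Which bonds have to change? C5-C9 forms, B4-O3 forms and O7-B4 breaks. C2-O7 rises to a double bond, while C5-C2 and O3-C9 each drop to a single bond.

What does the saddle point look like? The reacting atoms form a ring of six atoms, a chair. The optimised structure has lengths of 2.41 Å for C5-C9 and 1.61 Å for B4-O3 and 1.51 Å for O7-B4 at the transition state. The ends of the path have O7-B4 at 1.38 Å at the reactant end of the path, B4-O3 at 1.37 Å at the product end of the path and C5-C9 at 1.52 Å.

How far has each bond come? The charges are IAO charges and the bond orders are of Wiberg's kind, in the IAO basis, at B3LYP-D3(BJ)/def2-SVP. In these terms, C5-C9 has made 23% of its change in bond order at the transition state, and B4-O3 has made 50% of its change in bond order. For the bond that boron leaves, O7-B4 has made 30% of its change in bond order. B4-O3 is further along than C5-C9 at the transition state, and at the transition state, B4-O3 is further along than O7-B4.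

Where on the path does this structure stand? On average the three forming and breaking bonds stand at 34% of their change in bond order at the transition state, and the saddle point is early.

What motion carries the system across? The saddle point has a single imaginary frequency of 142i cm-1, and of the stretching of the three forming and breaking bonds in the imaginary mode, C5-C9 makes up 94%.

In which direction has charge moved between the partners? Partner B has given up 0.14 e of charge at the transition state, and partner A has taken up 0.14 e of charge at the transition state.

What does it cost to bend each partner into shape? The electronic distortion energy of partner A at B3LYP-D3(BJ)/def2-SVP in the gas phase, 32.0 kcal/mol, is larger than that of partner B, 6.3 kcal/mol. Between the bent partners, the calculation finds an electronic interaction energy of -39.3 kcal/mol between the two distorted partners at the transition state at B3LYP-D3(BJ)/def2-SVP in the gas phase.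

How high is the barrier? For the energies from here on, unless something else is named, barriers are counted from the complex of the two partners and given in enthalpy, in the gas phase, at ωB97M-V/def2-TZVP//B3LYP-D3(BJ)/def2-SVP. The climb comes out as a 7.1 kcal/mol barrier above the complex of the two partners, in enthalpy at ωB97M-V/def2-TZVP//B3LYP-D3(BJ)/def2-SVP in the gas phase.

Where does the step end? The path closes with a reaction energy that comes to -24.2 kcal/mol between the minima at the two ends of the path, in enthalpy at ωB97M-V/def2-TZVP//B3LYP-D3(BJ)/def2-SVP in the gas phase.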